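What does changing the group on the dipole carbon from 4-methoxyphenyl to isopropyl do to the barrier of this cycloaddition?

A good place to begin is the drawing, before any energy comes in. The first reaction is `COc1ccc([C:8]#[N+:2][O-:4])cc1.CO[C:9]#[CH:6]>>COc1ccc(-[c:8]2[n:2][o:4][cH:6][c:9]2OC)cc1`, and the second is `CC(C)[C:8]#[N+:2][O-:4].CO[C:9]#[CH:6]>>CO[c:9]1[c:8](C(C)C)[n:2][o:4][cH:6]1`. Both use the same partner, methoxyacetylene, `[CH:6]#[C:9]OC`, with its methoxy group on C9 and a hydrogen on C6. The other partner is a nitrile oxide, with C8, N2 and O4 in a row. Two bonds form, C8-C9 and O4-C6. Each product carries a ring of five atoms.

Now for the one change. The group on C8 is 4-methoxyphenyl in one member and isopropyl in the other. That group stands directly on an atom that takes a new bond. In the product it sits on the ring carbon beside the one with the methoxy group.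

From these structures alone, one would expect the group on C8 to matter in two ways. The forecaster reasoned that the aryl ring would make the dipole the better acceptor for the filled orbital of the alkyne. It thought that the isopropyl group would leave the empty orbital of the dipole higher and the interaction weaker. The forecaster pictured the flat aryl ring turning away from the methoxy group on C9. It expected the branched isopropyl group to push its methyl arms toward that methoxy group. The forecaster concluded that the 4-methoxyphenyl member would have the lower barrier. It guessed a figure for the gap as well.

Unless something else is named, barriers are counted from the separated molecules and given in electronic energy, in the gas phase, at ωB97M-V/def2-TZVP//B3LYP-D3(BJ)/def2-SVP. On the order of the two members, the blind forecast that the 4-methoxyphenyl member would have the lower barrier does not hold: the barrier in electronic energy above the separated molecules at ωB97M-V/def2-TZVP//B3LYP-D3(BJ)/def2-SVP in the gas phase for the isopropyl member, 14.6 kcal/mol, is lower than that for the 4-methoxyphenyl member, 16.1 kcal/mol. As for the size of the separation, the blind forecast of 1.5 kcal/mol for the gap by which the 4-methoxyphenyl member would lie below the other, both barriers taken in electronic energy above the separated molecules at ωB97M-V/def2-TZVP//B3LYP-D3(BJ)/def2-SVP in the gas phase, came out 3.0 kcal/mol too large. With the group on C8 changed, the barrier in electronic energy above the separated molecules at ωB97M-V/def2-TZVP//B3LYP-D3(BJ)/def2-SVP in the gas phase of the isopropyl member lies 1.5 kcal/mol below that of the 4-methoxyphenyl member.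

Now put the two transition states next to each other. In each, the reacting atoms form a ring of five atoms. The bond orders are of Wiberg's kind, in the IAO basis and the charges are IAO charges, at B3LYP-D3(BJ)/def2-SVP. The bond to ask about next is C8-C9, on the carbon that carries the changed group, and then O4-C6, at the other end of the dipole. Both bonds and the four atoms they join can be taken in one go: the two members are about the same in the share of its change in bond order that C8-C9 has made, the share of its change in bond order that O4-C6 has made, the charge on C8, the charge on O4, the charge on C9 and the charge on C6, all at the transition state. On the position along the path, the transition state is early in both members.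

The step ends at the two products, `COc1ccc(-c2nocc2OC)cc1` and `COc1conc1C(C)C`. For that end of the path, the reaction energy in electronic energy between the separate, relaxed molecules of the two sides at ωB97M-V/def2-TZVP//B3LYP-D3(BJ)/def2-SVP in the gas phase for the 4-methoxyphenyl member, -86.5 kcal/mol, and that for the isopropyl member, -87.4 kcal/mol, are about the same.

The calculation also offers a second pair of barriers, taken at the level of the geometries. There, the barrier in electronic energy above the separated molecules at B3LYP-D3(BJ)/def2-SVP in the gas phase for the isopropyl member, 9.8 kcal/mol, is lower than that for the 4-methoxyphenyl member, 11.7 kcal/mol.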